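`C[C:3](=[O:5])[O:8][CH2:9][CH2:1]c1ncco1>>C[C:3]([OH:5])=[O:8].c1coc([CH:1]=[CH2:9])n1`

`C[C:3](=[O:5])[O:8][CH2:9][CH2:1]c1cccc(C#N)c1>>C[C:3]([OH:5])=[O:8].N#Cc1cccc([CH:1]=[CH2:9])c1`

As drawn, from left to right, either reaction is an ester pyrolysis (syn elimination of an acid from a carboxylic or carbonic ester).

The oxazol-2-yl member and the 3-cyanophenyl member share the same acetate ester end and the same two-carbon chain. In each molecule, the carbonyl carbon C3 carries the carbonyl oxygen O5 and the ester oxygen O8. O8 is bonded to the methylene carbon C9, and C9 is bonded to C1, which carries H1. The same bonds change in both reactions. The H1-C1 bond breaks, the H1-O5 bond forms, and the C9-O8 bond breaks. C1-C9 rises to a double bond, O8-C3 rises to a double bond, and C3-O5 drops to a single bond. The reacting atoms form a ring of six atoms at the transition state.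

The one group that is changed sits directly on C1, an atom that loses its bond to H1. In the oxazol-2-yl member, it is a five-membered ring holding one oxygen and one nitrogen, joined to C1 through the ring carbon between those two atoms. In the 3-cyanophenyl member, it is a benzene ring joined to C1, with a cyano group on the ring and one ring carbon between the two attachment points. Each member gives acetic acid, with the former H1 on O5, and its own ring carrying a vinyl group made of C1 and C9.

The energies in both media rest on the geometries optimised in the gas phase; every barrier below is an electronic energy at B3LYP-D3(BJ)/def2-SVP; the two barriers have the same kind of zero: the reactant at its lowest located minimum; a gap is called only where it is larger than 1.0 kcal/mol.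

The oxazol-2-yl member comes to a barrier of 42.9 kcal/mol in the gas phase, the 3-cyanophenyl member to one of 45.2 kcal/mol: the two lie 2.3 kcal/mol apart, and the oxazol-2-yl member has the lower barrier.

The barriers in a conductor-like polarizable continuum model of toluene are 43.2 kcal/mol for the oxazol-2-yl member and 45.4 kcal/mol for the 3-cyanophenyl member: the oxazol-2-yl member has the lower barrier, by 2.2 kcal/mol.

The barriers move by +0.3 kcal/mol for the oxazol-2-yl member and by +0.2 kcal/mol for the 3-cyanophenyl member between the gas phase and the conductor-like model of toluene: the gap (the 3-cyanophenyl member's barrier less the oxazol-2-yl member's) goes from +2.3 kcal/mol to +2.2 kcal/mol and so moves by 0.1 kcal/mol.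

Across 195 counted pairs of 216 reactions in this class, by size, the median move is 0.4 kcal/mol for a barrier and 0.4 kcal/mol for a gap, and eight gaps of ten move by 0.8 kcal/mol or less; of the 136 pairs whose gap is called in the gas phase, the order in the conductor-like model of toluene is the same in 130, the reverse in none and too close to call in 6; this pair is one of those counted.

For a further pair of this class, the gap in the gas phase carries over to the conductor-like model of toluene as it is, within 0.8 kcal/mol in eight cases of ten; the barriers themselves move no further in this class: 0.4 kcal/mol in the median against 0.4 kcal/mol; these numbers are on the change of medium alone, not on how true the continuum model is.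

This pair's own move of the gap, 0.1 kcal/mol, lies within the 0.8 kcal/mol that covers eight cases of ten; the pair's order holds: the oxazol-2-yl member has the lower barrier in the gas phase and in the conductor-like model of toluene.

How often such an estimate holds was counted on some computed cases of the class; for further cases it may hold less often.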